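Notes to self: which groups sit on the reacting atoms in `O=C1CC[N+:9](=[CH2:4])[N-:1]1.COB(OC)[C:7]#[CH:6]>>COB(OC)[C:7]1=[CH:6][N:1]2C(=O)CC[N:9]2[CH2:4]1`? In the alkyne, C7 carries the dimethoxyboryl group and C6 carries a hydrogen. In the ring partner, C4 is a methylene end, double-bonded to N9, and N9 bears the formal plus charge. N1 bears the formal minus charge and sits next to the carbonyl carbon. N1 and N9 are neighbours in a five-membered ring, and two methylene groups and the carbonyl carbon make up the rest of it.

Two bonds form, C4-C7 and N1-C6, so a new five-membered ring closes through N1, N9, C4, C7 and C6, sharing N1 and N9 with the old ring. C4-N9 drops to a single bond. C7-C6 drops to a double bond, and the boron group stays on C7. As drawn, from left to right, this step is a 1,3-dipolar cycloaddition of an azomethine imine to an alkyne.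

The saddle point and the minima on both sides were optimised at B3LYP-D3(BJ)/def2-SVP, and every other level is a single point on those geometries. How high is this saddle point above the separated molecules, and how far does that number differ from level to level? Energies are given in electronic energy at B3LYP-D3(BJ)/def2-SVP in the gas phase, unless something else is named, and a barrier is counted from the separated molecules. The climb to the saddle point comes out as a 2.8 kcal/mol barrier at B3LYP-D3(BJ)/def2-SVP in the gas phase, in electronic energy, above the separated molecules.

Next come the single points on the same structures, basis set by basis set. The first yields a 3.7 kcal/mol barrier at M06-2X/6-31G(d)//B3LYP-D3(BJ)/def2-SVP in the gas phase, in electronic energy, above the separated molecules. The second returns a 5.6 kcal/mol barrier at M06-2X/6-311+G(d,p)//B3LYP-D3(BJ)/def2-SVP in the gas phase, in electronic energy, above the separated molecules. The third brings a 7.4 kcal/mol barrier at M06-2X/def2-TZVP//B3LYP-D3(BJ)/def2-SVP in the gas phase, in electronic energy, above the separated molecules. The series closes with an 8.5 kcal/mol barrier at ωB97X-D/def2-TZVP//B3LYP-D3(BJ)/def2-SVP in the gas phase, in electronic energy, above the separated molecules.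

What about the whole step, from the two separate molecules to the bicyclic product? The calculation arrives at a reaction energy of -58.9 kcal/mol at B3LYP-D3(BJ)/def2-SVP in the gas phase, in electronic energy, between the separate, relaxed molecules of the two sides. The single points on the same structures start with a reaction energy of -60.2 kcal/mol at M06-2X/6-31G(d)//B3LYP-D3(BJ)/def2-SVP in the gas phase, in electronic energy, between the separate, relaxed molecules of the two sides. Then comes a reaction energy of -55.5 kcal/mol at M06-2X/6-311+G(d,p)//B3LYP-D3(BJ)/def2-SVP in the gas phase, in electronic energy, between the separate, relaxed molecules of the two sides. The third is a reaction energy of -53.8 kcal/mol at M06-2X/def2-TZVP//B3LYP-D3(BJ)/def2-SVP in the gas phase, in electronic energy, between the separate, relaxed molecules of the two sides. The last of them is a reaction energy of -56.6 kcal/mol at ωB97X-D/def2-TZVP//B3LYP-D3(BJ)/def2-SVP in the gas phase, in electronic energy, between the separate, relaxed molecules of the two sides.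

Back to the barrier: how far does each single point lie from the number at the geometry's own level? For the first single point, with B3LYP-D3(BJ)/def2-SVP as the reference, M06-2X/6-31G(d)//B3LYP-D3(BJ)/def2-SVP moves the barrier, counted from the separated molecules, by no more than 0.9 kcal/mol, which counts as about the same, in electronic energy in the gas phase. For the second, with B3LYP-D3(BJ)/def2-SVP as the reference, M06-2X/6-311+G(d,p)//B3LYP-D3(BJ)/def2-SVP gives a barrier, counted from the separated molecules, that is 2.8 kcal/mol higher, in electronic energy in the gas phase. For the third, with B3LYP-D3(BJ)/def2-SVP as the reference, M06-2X/def2-TZVP//B3LYP-D3(BJ)/def2-SVP gives a barrier, counted from the separated molecules, that is 4.6 kcal/mol higher, in electronic energy in the gas phase. And for the last, with B3LYP-D3(BJ)/def2-SVP as the reference, ωB97X-D/def2-TZVP//B3LYP-D3(BJ)/def2-SVP gives a barrier, counted from the separated molecules, that is 5.7 kcal/mol higher, in electronic energy in the gas phase.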